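The first thought on seeing the structures goes to the chlorine-bearing ring carbon: `C([C@H]1[C@](C1)(C(=O)NS(=O)(C1CC1)=O)NC(=O)[C@H](c1ccccc1)n1c(c(N)n[c:6](c1C)[Cl:5])=O)=C.C[NH:9]C>>O=c1n([C@H](C(N[C@]2(C(NS(C3CC3)(=O)=O)=O)C[C@H]2C=C)=O)c2ccccc2)c(C)[c:6]([NH+:9](C)C)nc1N.[Cl-:5]`. What happens here is an attack of a neutral amine on a heteroaryl carbon that carries chlorine. The ring of the substrate has six atoms, two of them nitrogen. C6 carries Cl5 and stands between a ring nitrogen and the carbon with the methyl group. C6-N9 forms and C6-Cl5 breaks. In the product N9 bears a formal positive charge, and chloride stands apart as an anion.

The forecaster reasoned that C6 should be activated by the adjacent ring nitrogen and by the ring carbonyl. This activation should be only moderate. The ring amino group and the substituted ring nitrogen should both donate electrons into the ring, and the neighbouring methyl group should hinder the approach of the amine. The forecaster judged charge separation in the gas phase to be the main difficulty. Two neutral partners would have to generate an ammonium centre and a departing chloride with nothing to stabilise them. The amine hydrogen might lean toward the departing chlorine and give an internal ion pair. The forecaster concluded that the barrier should carry all of these costs. The forecaster reasoned that C6-N9 should be clearly formed at the saddle point because chloride could only depart once substantial electron density had entered the ring. The forecaster expected C6-Cl5 to be clearly stretched there as chloride character developed.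

For the numbers that come now, values are gas-phase free energy (low modes treated after Grimme, 298 K, 1 atm), measured from the two partners' complex. The origin of both energies and geometries is OrbMol v2, which is a neural network potential. How high is the step? The calculation puts it at a barrier of 45.7 kcal/mol. The blind forecast of 38.0 kcal/mol for the barrier lay 7.7 kcal/mol too low. The balance between the two sides is a 13.3 kcal/mol reaction energy from one end of the path to the other, the products lying together as an ion pair. One arrangement and conformer of the partners was followed, and a lower one may exist.

Next comes the structure of the saddle point. Bond orders (Wiberg) and charges stem from GFN2-xTB. The two changing bonds show a bond order of 0.53 for C6-N9 at the transition state and a bond order of 0.62 for C6-Cl5. Between the partners, the dimethylamine has given up electron density at the transition state, and the substrate has taken up electron density at the saddle point. For the new bond, the product side has C6-N9 of length 1.47 Å at the product end of the path, and the saddle point has C6-N9 at 1.78 Å at the transition state. The forecast of 1.72 Å for C6-N9 proved 0.06 Å too short. For the bond to chlorine, the reactant side has C6-Cl5 at 1.74 Å at the reactant end, and the saddle point has C6-Cl5 at 2.06 Å at the saddle. The forecast of 2.30 Å for C6-Cl5 came out 0.24 Å too long. The potential was trained to match ωB97M-V/def2-TZVPD. The energy of the saddle point was lowered by three tenths of a kcal/mol, to match DFT on similar steps.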